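Notes on this step. Bonds to make, reading off `c1csc([C:9]#[N+:2][O-:5])c1.C[C:6]1=[CH:4]C1>>C[C@@:6]12C[C@@H:4]1[O:5][N:2]=[C:9]2c1cccs1`: C9-C6 and O5-C4. No bond is drawn as breaking outright. C9-N2 is drawn triple on the left and double on the right; C6-C4 is drawn double on the left and single on the right.

Left partner: C9 carries the thiophene ring and is triple-bonded to N2, and N2 holds O5, with a formal plus on N2 and a formal minus on O5. Right partner: C6 and C4 are the double-bonded pair of a three-membered ring, C6 carries the methyl group, C4 carries one hydrogen, and the third ring atom is a methylene carbon.

In the drawn product, a five-membered ring holds C9, N2, O5, C4 and C6, and it shares C6-C4 with the three-membered ring. Both formal charges are gone. C6 now has four carbon neighbours: the methyl carbon, the methylene carbon, C4 and C9. C4 is bonded to O5, C6, the methylene carbon and its hydrogen. The thiophene ring stays on C9, and the methyl group stays on C6. Both C6 and C4 are stereocentres as drawn.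

The step drawn here, read from left to right, is a 1,3-dipolar cycloaddition of a nitrile oxide to an alkene.

Two conventions for these notes. The bond orders are of Wiberg's kind, in the IAO basis. Also, unless something else is named, an energy here is an electronic energy at B3LYP-D3(BJ)/def2-SVP in the gas phase and a barrier is counted from the complex of the two partners.

The atoms to watch along the path are C9 and C6 on one side, O5 and C4 on the other. What are the distances C9-C6 and O5-C4 near the start of the stretch? At 3% of the stretch of the path in which the bonds change, the electronic energy at B3LYP-D3(BJ)/def2-SVP in the gas phase is 9.4 kcal/mol above the complex of the two partners, with C9-C6 at 2.59 Å (bond order 0.06), O5-C4 at 2.53 Å (0.06).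

Where does the transition state lie? The transition state lies at 25% of the stretch of the path in which the bonds change.

How high is it? The calculation gives a barrier of 13.6 kcal/mol above the complex of the two partners, in electronic energy at B3LYP-D3(BJ)/def2-SVP in the gas phase. Beside it stands a barrier of 15.9 kcal/mol above the complex of the two partners, in electronic energy at ωB97M-V/def2-TZVP//B3LYP-D3(BJ)/def2-SVP in the gas phase.

How far have the two forming bonds got at that saddle point? The two forming bonds have made 21% of their change in bond order at the transition state, on average: by that measure (under 40% early, over 60% late) it is early; where it lies on the way, in per cent of the stretch, is another measure. The path has a single stage.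

Next, C9-C6 and O5-C4 once more. At 98% of the stretch of the path in which the bonds change, the electronic energy at B3LYP-D3(BJ)/def2-SVP in the gas phase is 46.8 kcal/mol below the complex of the two partners, with C9-C6 at 1.55 Å (bond order 0.96), O5-C4 at 1.57 Å (0.88). The point at 98% of that stretch is not the path's end: its energy stands 12.7 kcal/mol above the minimum at the product end of the path. The step has a -59.5 kcal/mol reaction energy between the minima at the two ends of the path, in electronic energy at B3LYP-D3(BJ)/def2-SVP in the gas phase. With the geometries unchanged, a better level, ωB97M-V/def2-TZVP, gives this step a reaction energy of -68.7 kcal/mol.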